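`COc1ccccc1[C:2]1=[CH:3][CH:8]=[CH:5][C@:1]1(C)[CH:7]=O>>COc1ccccc1[C:2]1=[C:1](C)[C@@H:5]([CH:7]=O)[CH:8]=[CH:3]1`

`C[C@@:1]1([CH:7]=O)[CH:5]=[CH:8][CH:3]=[C:2]1Cl>>C[C:1]1=[C:2](Cl)[CH:3]=[CH:8][C@H:5]1[CH:7]=O`

One class holds both reactions shown: taken from left to right as drawn, either one is a [1,5]-sigmatropic shift of an acyl group around a cyclopentadiene ring.

The 2-methoxyphenyl member and the chloro member are built on the same five-membered carbon ring, and one set of labels serves for both. On the left-hand side of each reaction, C1 is the ring carbon with four single bonds: it carries a methyl group and the formyl group, whose carbon is C7. The ring double bonds on that side are C3-C2 and C5-C8. On the right-hand side of each reaction, the formyl group stands on C5, beside the hydrogen of that atom. The right-hand side has the new bond C7-C5, and the bond C7-C1 is gone. C1-C2 rises to a double bond, and so does C8-C3. C5-C8 drops to a single bond, and so does C3-C2.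

One group distinguishes the two members, and it is the group on C2. In the 2-methoxyphenyl member, C2 carries a 2-methoxyphenyl ring, attached through one of its carbons; in the chloro member, C2 carries a chlorine atom. The group stands on C2 on both sides of the reaction. C2 is itself an end of C1-C2 and of C3-C2. It is also next to C1, an end of the bond that breaks. From C5, an end of the bond that forms, the group's ring carbon lies two ring bonds away through C1.

The four reaction energies are computed at B3LYP-D3(BJ)/def2-SVP for the gas phase; a difference of 1.0 kcal/mol or less is too close to call; above that, the lower reaction energy is the more negative or less positive one; both reaction energies are defined alike: the difference between the reactant and the product, each at its lowest located minimum, with the left-hand side subtracted; reactants and products keep the structures optimised at B3LYP-D3(BJ)/def2-SVP, where their harmonic frequencies are computed as well; each free energy is that of ideal gases at 1 atm and 298.15 K.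

The 2-methoxyphenyl member has a reaction energy of 2.7 kcal/mol in electronic energy, the chloro member one of -1.4 kcal/mol: the chloro member is lower in reaction energy by 4.1 kcal/mol.

In free energy, 1.1 kcal/mol is computed as the reaction energy of the 2-methoxyphenyl member, -2.4 kcal/mol as that of the chloro member; the two differ by 3.5 kcal/mol, with the chloro member the lower.

On paper, the chloro member's reaction forwards and the 2-methoxyphenyl member's backwards add up to an exchange, whose energy is the chloro member's reaction energy less the 2-methoxyphenyl member's.

From electronic energy to free energy, -1.6 kcal/mol is the shift of the 2-methoxyphenyl member's reaction energy and -1.0 kcal/mol that of the chloro member's; the difference reads -4.1 kcal/mol in electronic energy and -3.5 kcal/mol in free energy and so changes by 0.6 kcal/mol.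

For 126 pairs from 121 reactions of the class, this change of the kind of energy shifts a reaction energy by 0.8 kcal/mol and the difference within a pair by 0.4 kcal/mol, median sizes; in eight pairs out of ten the difference changes by at most 1.1 kcal/mol; for the 60 pairs that can be ranked in electronic energy, the ranking in free energy is the same in 49, reversed in none and too close to call in 11; that count includes this pair.

If a further pair from the class is to be judged, carry the difference in electronic energy over unchanged; eight times out of ten the difference in free energy lies within 1.1 kcal/mol of that; the lower member stays the lower in 49 of 60 pairs that can be ranked; the 0.4 kcal/mol of a difference compares with 0.8 kcal/mol for a reaction energy on its own: at least double; agreement between the two settings is counted; the accuracy of the harmonic treatment is a separate matter.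

For this pair the rule is off by 0.6 kcal/mol, a miss within the 1.1 kcal/mol that covers eight pairs in ten; in electronic energy as in free energy, the lower reaction energy belongs to the chloro member.

How often such an estimate holds was counted on some computed cases of the class; for further cases it may hold less often.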